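Straight off the drawing, `c1ccc(O[C:6](=[CH2:3])[N-:7][N+:4]#[C:8]c2ccccc2)cc1>>c1ccc(O[C:6]2=[N:7][N:4]=[C:8](c3ccccc3)[CH2:3]2)cc1`: a phenoxy group sits on C6, a phenyl group sits on C8, and C3 is a bare methylene end with two hydrogens. The reactant is a single open-chain molecule, and its reacting part runs C3, C6, N7, N4, C8. Two neighbouring atoms in that chain carry formal charges: minus on N7, plus on N4. C3 and C6 share a double bond, and N4 and C8 share a triple bond. N7 is the link between these two units. The phenoxy-bearing C6 is bonded directly to the negative nitrogen, and the phenyl-bearing C8 is bonded directly to the positive one.

The two ends of the chain join: C8-C3 forms. In the same step, C6-C3 drops to a single bond, N7-C6 rises to a double bond, and C8-N4 goes from the triple bond of the drawing to a double bond. The formal charges on N7 and N4 are gone, and the product is a neutral molecule. What is new in it is a five-membered ring with two neighbouring nitrogens and two double bonds. Its methylene now stands in the ring, between the carbon with the phenoxy group and the carbon with the phenyl group.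

34 reactions that we have computed ourselves make up a card (a summary in numbers, counted over reactions of one class) of this reaction's class: each is, as drawn, a 1,5-electrocyclisation of an N-vinyl nitrile imine; these reactions all start from an N-vinyl nitrile imine with phenyl on the nitrile carbon and a group on the vinyl carbon that bears nitrogen. Electronic energies throughout, at ωB97M-V/def2-TZVP//B3LYP-D3(BJ)/def2-SVP in the gas phase; barriers are measured from the minimum at the reactant end of the path. Half of the card's barriers lie under 13.3 kcal/mol, half over it; the middle eight tenths reach from 11.8 kcal/mol to 14.4 kcal/mol. On its own members, one left out at a time, the card's estimate errs by 0.8 kcal/mol on the mean and stays within two kcal/mol for 91% of them. The card's estimate for this reaction, made without it, comes to 13.3 kcal/mol. Computed, this reaction's barrier comes to 12.8 kcal/mol. The range of eight in ten of the card's barriers has this one inside it. Estimate and calculation lie 0.5 kcal/mol apart, the estimate too high; on the mean the card errs by 0.8 kcal/mol, so this miss is the smaller. At the saddle point, for C8-C3 the card's middle eight tenths run from 2.39 Å to 2.45 Å, the card's estimate is 2.41 Å, the calculated length 2.44 Å.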